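The structures in `C[CH:9]=[N+:3]=[N-:7].C[C:6](C)=[S:5]>>C[C@@H:9]1[N:3]=[N:7][C:6](C)(C)[S:5]1` carry methyl groups on both reacting carbon atoms. In the diazo compound, C9 bears one methyl group and one hydrogen atom and is joined to N3, and N3 is joined in turn to the terminal nitrogen N7. N3 carries a formal positive charge and N7 a formal negative charge. In the thiocarbonyl compound, C6 bears two methyl groups and is joined to S5, which is the terminal atom of that molecule. N3, N7 and S5 bear no substituent of their own, so the groups at the reacting atoms are the three methyl groups and the one hydrogen atom, all of them on C9 and C6. The step drawn here, read from left to right, is a 1,3-dipolar cycloaddition of a diazo compound to a thiocarbonyl group.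

Two bonds form in this step. C9-S5 is a new bond between the substituted carbon of the diazo compound and the sulfur atom of the thiocarbonyl group. N7-C6 is a new bond between the terminal nitrogen and the thiocarbonyl carbon. C9-N3 drops to a single bond, and S5-C6 drops to a single bond. N3-N7 is drawn as a double bond in the reactant and in the product. Every atom of both reactants stays in the product, which is one molecule. Counting round that molecule from sulfur gives S5, C9, N3, N7 and C6, a five-membered ring. In the product, C9 holds its methyl group, its hydrogen atom, N3 and S5. These are four different neighbours, so C9 is a stereocentre, and the product is drawn with one configuration there. C6 holds its two methyl groups, S5 and N7, and two of these neighbours are identical, so C6 is no stereocentre. The formal charges on N3 and N7 are absent from the drawn product, which is neutral at every atom. At the saddle point the reacting atoms form a ring of five atoms.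

A bond's progress is the share made of its change in Wiberg bond order from end to end of the path; the energies, electronic, in the gas phase, at B3LYP-D3(BJ)/def2-SVP, count from the complex of the two partners. 6.1 kcal/mol up to the saddle point, -26.3 kcal/mol from end to end of the path. The saddle point has C9-S5 at 2.51 Å (bond order 0.30) and N7-C6 at 2.25 Å (bond order 0.29). 29%: so far, on the mean, the two forming bonds have come at the saddle point; over 49 steps of the class, computed alike, the median is 31%, and the middle eight tenths run from 27% to 37%: this step lies inside that span. Of these steps the half with a reaction energy of -23.1 kcal/mol or under has its saddle points at a median of 28%, the other half at 36%: in this class the bonds have come less far at the saddle points of the more downhill steps; this step is of the more downhill half. From class to class: of the 154 classes computed alike, the third whose median reaction energies are the most downhill (-108.0 kcal/mol to -35.0 kcal/mol) has its classes' saddle points at a median of 26%, the middle third 39%, the third at the uphill end (-10.0 kcal/mol to +38.3 kcal/mol) 51%; this step's class, at -23.1 kcal/mol, is of the middle third; for related steps textbooks know this direction, the more downhill the earlier the saddle point, as the Hammond postulate. Eight of ten or more of the steps of this step's class keep within 6 points of its median; allow for as much on a next step of the class; less far the more downhill that next step is. B3LYP-D3(BJ)/def2-SVP puts this step's reaction energy too high: on the same geometries ωB97M-V/def2-TZVP gives -34.0 kcal/mol. At ωB97M-V/def2-TZVP the median reaction energy for this step's class would be about -31 kcal/mol in place of -23.1 kcal/mol.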